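Let us stand at the reactant end of the path and simply read what is drawn. We have `C[C@H:8]([CH:7]=O)[C@@H:6](C)[CH:1]=O`: a chain of two carbons, C8 and C6, joined to each other, each bearing a methyl group and an aldehyde group. The aldehyde carbon on C8 is C7, the one on C6 is C1. On the other side of the arrow we have `C/[CH:8]=[CH:6]\C` and `O=[CH:7][CH:1]=O`. So the two aldehyde carbons leave their places on the chain and end up joined to each other.

Let us write the bookkeeping on the board. C8-C7 breaks. C6-C1 breaks. C1-C7 forms. C6-C8 rises to a double bond. The four reacting atoms, C1, C7, C8 and C6, make a ring of four atoms at the transition state.

What do we want to know? Where on the path does the transition state lie? How high is it? And do the two breaking bonds go as a pair, or does one of them wait for the other?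

A word on our yardsticks: bond orders are Wiberg bond orders in the IAO basis. And for the energies, barriers are counted from the minimum at the reactant end of the path; unless something else is named they are given in electronic energy, in the gas phase, at B3LYP-D3(BJ)/def2-SVP.

Now we walk along. At the start of the stretch we look at the two bonds that hold the aldehyde carbons on the chain, and at the gap from C1 to C7: 2% into the stretch of the path in which the bonds change, the electronic energy at B3LYP-D3(BJ)/def2-SVP in the gas phase stands at 25.3 kcal/mol above the minimum at the reactant end of the path; C1-C7 is 2.34 Å long (bond order 0.05), C6-C1 is 1.50 Å long (0.97), C8-C7 is 1.69 Å long (0.87).

Next we keep our eyes on the same three contacts and go on to the top of the profile, where we ask how each of them stands. There, 58% into that stretch the energy stands at 73.9 kcal/mol; C1-C7 is 1.78 Å long (bond order 0.59), C6-C1 is 1.66 Å long (0.71), C8-C7 is 2.26 Å long (0.20).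

As to the place of the top, the transition state comes at 58% of the stretch of the path in which the bonds change, and judged by how far the bond changes have come, the transition state is central.

Now the question about the two bonds to the aldehyde carbons. We take it at the saddle point to begin with: C8-C7 is further along than C6-C1 at the transition state. Over the whole walk, along the path C6-C1 lags behind C8-C7. The calculation locates each one's midpoint: C8-C7 is half changed at 41% of the stretch of the path in which the bonds change, while C6-C1 is half changed at 68% of that stretch.

What of the new bond set against C6-C1? Here along the path C6-C1 lags behind C1-C7.

Is there any resting place on the way? In the calculation, the path runs in one stage.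

That leaves the height. The path's own top gives a barrier of 73.9 kcal/mol in electronic energy above the minimum at the reactant end of the path at B3LYP-D3(BJ)/def2-SVP in the gas phase. On the same geometries we also have a barrier of 76.4 kcal/mol in electronic energy above the minimum at the reactant end of the path at ωB97M-V/def2-TZVP//B3LYP-D3(BJ)/def2-SVP in the gas phase.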